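Question: in the step `N/[CH:1]=[C:6](\N)O[C:4](O)=[O:5]>>N[C@@H:1]1[O:5][C@@:4]2(O)O[C@:6]21N`, which bonds change, how far is its barrier corrected, and what margin belongs to a further step of its class?

The ring of reacting atoms at the saddle point has four members, C1, C6, C4 and O5, and all four changing bonds lie in it. The class of this step gathers steps that start from one molecule, drawn from a public data set and recomputed at one level, in each of which, as here, a carbon-carbon bond forms, a carbon-oxygen bond forms, a carbon-carbon double bond becomes a single bond and a carbon-oxygen double bond becomes a single bond. In the steps of one class the same bonds change and the same ones share an atom; the members have at most 9 non-hydrogen atoms.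

The reactant `N/[CH:1]=[C:6](\N)O[C:4](=[O:5])O` is a single molecule built on the double bond C6-C1. C1 bears an amino group and a hydrogen. C6 bears a second amino group and an oxygen that links it to C4. C4 is the carbon of a carbonate group: beside the linking oxygen it carries a hydroxyl group and the double bond to O5. Two new bonds arise in the step. C4-C6 forms, joining the carbonate carbon to the alkene carbon that holds the linking oxygen, and C1-O5 forms, joining the carbonyl oxygen to the other alkene carbon. C6-C1 drops to a single bond, and C4-O5 drops to a single bond. The product `N[C@@H:1]1[O:5][C@@:4]2(O)O[C@@:6]12N` is bicyclic: C4-C6 is shared by a three-membered ring, closed through the linking oxygen, and a four-membered ring, closed through C1-O5. In it C1 holds O5 and its amino group, C6 holds C4 and its amino group, and C4 holds its hydroxyl group and two ring oxygens.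

The two barriers are taken from the minimum at the reactant end of the path; one level serves throughout, B3LYP-D3(BJ)/def2-SVP in the gas phase, for geometries and harmonic frequencies too; in this class one molecule passes through the saddle point. The energy that vibrations keep at absolute zero, the zero-point energy, differs between starting point and saddle point: that difference is added to the electronic barrier. For this step the calculation gives 59.7 kcal/mol in electronic energy and 58.3 kcal/mol with zero-point energy: its correction is -1.4 kcal/mol. 107 steps of the class are counted: their median correction is -1.6 kcal/mol, and four of five run from -2.5 kcal/mol to -1.0 kcal/mol; this step's correction lies inside that range. To estimate a further step of this class, take 1.6 kcal/mol off its electronic barrier and expect to be within 0.9 kcal/mol, as for at least four in five counted steps. On this step the rule predicts 58.1 kcal/mol, the calculation finds 58.3 kcal/mol, 0.2 kcal/mol away, inside the margin.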